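I begin with what is drawn: `C(/[CH:9]=[CH:8]/C=C/C#CC#CCCCO)(=O)CCCCC.[CH:4]1=[CH:5][CH:6]=[CH:3]C1>>C(CC)CCC(=O)[C@@H:9]1[C@H:4]2[CH:5]=[CH:6][C@H:3](C2)[C@H:8]1/C=C/C#CC#CCCCO`. I read the substrate as an open chain. C9 and C8 form the alkene next to the carbonyl group. C9 carries the hexanoyl carbonyl. C8 carries the rest of the chain: one more alkene, two alkynes and a terminal alcohol. The cyclopentadiene is a five-membered ring. In it C3 is bonded to C6, C6 to C5, and C5 to C4, and a methylene group joins C3 and C4. C3-C6 and C5-C4 are its double bonds.

Now the product. C8-C3 is a new bond. C9-C4 is a new bond. C9-C8 drops to a single bond. C3-C6 falls to a single bond, and so does C5-C4. C6-C5 turns into a double bond. Read left to right, the step is a Diels-Alder reaction.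

I set the forecast down next. The forecaster was given the structures, the changing bonds, the method and what was asked, and no number. The forecaster reasoned that the cyclopentadiene would be the electron-rich partner. It reasoned that the ketone would be the strongest acceptor and would polarise the double bond. The forecaster judged that C8 would be the more electrophilic end, being beta to the carbonyl. It expected C3 to attack C8 first. The forecaster reasoned that the unsaturated chain on C8 would also be a mild acceptor. That chain should moderate the imbalance without reversing it. The forecaster concluded that C8-C3 would be the shorter bond at the saddle point, and that C9-C4 would be clearly longer.

The barrier comes next in that reasoning. The forecaster judged that the cyclopentadiene would be a reactive diene, and that a ketone-activated alkene would be a fairly good partner. It reasoned that the extended conjugation of the substrate would be partly given up at the saddle point. The forecaster assumed that no catalyst and no polarisation would help in the gas phase. It concluded that these points should fix one figure for the barrier.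

Now I turn to the calculation. The source of both geometries and energies is a neural network potential, OrbMol v2. The potential imitates ωB97M-V/def2-TZVPD. Energies and geometries both carry a correction from a small network trained on related steps at the potential's target DFT level. Numbers mean gas-phase electronic energy, measured from the complex of both partners.

I compare the two sides of the step. Setting reactant against product, the computation gives an energy of reaction of -21.0 kcal/mol between the path's two minima.

How large is the barrier? The calculation assigns this step a 19.4 kcal/mol barrier. The blind guess of 15.5 kcal/mol for the barrier came out 3.9 kcal/mol too low. The barrier starts from a single conformer and arrangement of the partners, and a lower one may exist.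

I move to the bonds. GFN2-xTB yielded both the charges and the Wiberg bond orders. The alkene of the substrate shows a bond order of 1.39 for C9-C8 in the transition state. The ring of the cyclopentadiene shows a bond order of 1.44 for C3-C6, a bond order of 1.41 for C6-C5 and a bond order of 1.46 for C5-C4. For the new bonds I read a bond order of 0.33 for C8-C3 and a bond order of 0.30 for C9-C4.

I check the product too. Its two new bonds stand at C8-C3 at 1.56 Å at the path's product end and C9-C4 at 1.57 Å at the path's product end.

Now the saddle point itself, at C8. The optimised structure shows C8-C3 of length 2.16 Å at the transition state. The forecast of 2.13 Å for C8-C3 ended up 0.03 Å too short.

One atom remains, C9. C8-C3 at the saddle, 2.16 Å, is shorter than C9-C4, 2.23 Å. The blind forecast of 2.45 Å for C9-C4 at the saddle lay 0.22 Å too long. The carbonyl group on the alkene lies away from the diene (exo), and the other approach is not told here.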